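`N#C[C:11]1=[C:5](C#N)[C@:7]2(c3ccccc3)[CH:1]=[CH:6][C@H:3]1[CH2:2][CH2:4]2`

C7-C4 and C3-C2 are the bonds to break in `N#C[C:11]1=[C:5](C#N)[C@:7]2(c3ccccc3)[CH:1]=[CH:6][C@H:3]1[CH2:2][CH2:4]2>>N#C[c:11]1[c:5](C#N)[c:7](-c2ccccc2)[cH:1][cH:6][cH:3]1.[CH2:2]=[CH2:4]`, and C2-C4 is the bond that rises to a double bond. As drawn, from left to right, this step is a retro-Diels-Alder loss of an alkene from a bicyclooctadiene to an arene.

What is the reactant? It is a bicyclic molecule with two bridgehead carbons, C7 and C3, joined by three bridges of two carbons each. One bridge is the double bond C5-C11, a second is the double bond C6-C1, and the third is the saturated link C2-C4. Each of the two bonds to break ties a bridgehead to this saturated bridge: C7 to C4 and C3 to C2.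

What sits at the reacting atoms? C7 carries a phenyl group and no hydrogen, while C3 carries one hydrogen. C5 and C11 each carry a cyano group, with C5 bonded to C7 and C11 bonded to C3. C1 and C6 each carry one hydrogen, and C2 and C4 are methylene carbons.

What becomes of the bonds in the two unsaturated bridges? C7-C5, C7-C1, C11-C3 and C3-C6 are drawn single in the reactant and gain double-bond character. C5-C11 and C6-C1 are drawn double in the reactant and give up double-bond character.

What is new in the products? The two bridgeheads and the carbons of the two unsaturated bridges now make up one arene ring, `N#Cc1cccc(-c2ccccc2)c1C#N`, in which two neighbouring ring atoms bear the cyano groups and the next atom along bears the phenyl group. The two methylene carbons leave as ethene, `C=C`.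

On geometries from B3LYP-D3(BJ)/def2-SVP throughout: electronic energies in the gas phase, with barriers from the reactant at its lowest located minimum. This step's barrier is 28.2 kcal/mol at B3LYP-D3(BJ)/def2-SVP and 35.0 kcal/mol at ωB97M-V/def2-TZVP: it moves by +6.8 kcal/mol. Over 78 steps of the class, computed alike, that change has a median of +6.8 kcal/mol; its middle eight tenths run from +6.0 kcal/mol to +8.0 kcal/mol: this step lies inside that span. The barrier at B3LYP-D3(BJ)/def2-SVP with the class's median added came within 1.2 kcal/mol of the barrier at ωB97M-V/def2-TZVP in eight of ten or more of these steps: allow for as much on a next step of the class. For this step too the sum came within the allowance: 35.0 kcal/mol, 0.0 kcal/mol from its barrier at ωB97M-V/def2-TZVP.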